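Which groups sit on the atoms that react? The drawing settles that much: `CC(C)C[C:1]1=[C:7](C)[CH2:8][C:4](=[O:3])[CH2:6]1>>CC(C)C[C:1]([C:7](C)=[CH2:8])=[CH2:6].[C-:4]#[O+:3]`. C1 carries an isobutyl group, C7 carries a methyl group, and a double bond joins these two carbons. C6 and C8 are methylene carbons, with C6 bound to C1 and C8 bound to C7. Both of them are also bound to the carbonyl carbon C4, which carries O3. The ring as drawn has five members.

What must change to get from the left side to the right? C6-C4 breaks and C8-C4 breaks. C6-C1 rises to a double bond, C7-C8 rises to a double bond, and C1-C7 drops to a single bond. C4 and O3 leave as carbon monoxide, and the remaining carbons stay behind as one open chain. As drawn, from left to right, this step is a cheletropic loss of carbon monoxide from a cyclic ketone to a diene.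

What can be claimed from the structures alone, before any number is allowed in? The forecaster argued that a six-electron process could run as a single concerted event, with one barrier and no intermediate. The forecaster reasoned that two simple alkyl groups would give the two halves of the developing diene almost the same electronic character. Neither ring bond would then have a strong reason to break ahead of the other, so the two should lengthen in step. The forecaster pictured a central transition state, close neither to the reactant nor to the separated fragments. The barrier was expected to be governed by breaking two carbon-carbon single bonds at once, with only partial compensation from the forming pi bonds and the strengthening carbon-oxygen bond.

Each of those claims needs its own test, and any test needs agreed terms. Energies are given in electronic energy at B3LYP-D3(BJ)/def2-SVP in the gas phase, unless something else is named, and a barrier is counted from the minimum at the reactant end of the path. Bond orders are Wiberg bond orders in the IAO basis and charges are IAO charges.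

The first thing to establish is the shape of the path: is there one barrier, or is there an intermediate between two? The blind forecast that the path would run in one stage holds: the path runs in one stage.

Where, then, does the top of that single climb stand among the bond changes? The transition state lies at 52% of the stretch of the path in which the bonds change. What has to be inspected at that point is the pair of ring bonds to C4: 52% into the stretch of the path in which the bonds change, the electronic energy at B3LYP-D3(BJ)/def2-SVP in the gas phase stands at 56.6 kcal/mol above the minimum at the reactant end of the path; C6-C4 is 2.11 Å long (bond order 0.41), C8-C4 is 2.13 Å long (0.40). How should that position be classed? The blind forecast that the transition state would be central holds: judged by how far the bond changes have come, the transition state is central.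

Could a single geometry hide a sequence? Two similar distances at one point settle little, so each bond's own midpoint has to be asked for. C6-C4 is half changed at 47% of the stretch of the path in which the bonds change, and C8-C4 is half changed at 46% of that stretch. At the transition state, C8-C4 and C6-C4 are about equally far along. On timing, the blind forecast that the two bonds would change together along the path holds: along the path C8-C4 and C6-C4 change together.

And what does it cost to reach that top? The climb comes out as a barrier of 56.6 kcal/mol in electronic energy above the minimum at the reactant end of the path at B3LYP-D3(BJ)/def2-SVP in the gas phase. Beside it stands a barrier of 58.8 kcal/mol in electronic energy above the minimum at the reactant end of the path at ωB97M-V/def2-TZVP//B3LYP-D3(BJ)/def2-SVP in the gas phase. For the height, the blind forecast of 50.0 kcal/mol for the barrier in electronic energy above the minimum at the reactant end of the path at B3LYP-D3(BJ)/def2-SVP in the gas phase was 6.6 kcal/mol too low.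

The next question concerns the far side of the top: how much still binds the departing carbon to the rest of the molecule? Next to look at is what remains between C4 and the two methylene carbons: 99% into the stretch of the path in which the bonds change, the electronic energy at B3LYP-D3(BJ)/def2-SVP in the gas phase stands at 40.2 kcal/mol above the minimum at the reactant end of the path; C6-C4 is 2.67 Å long (bond order 0.06), C8-C4 is 2.69 Å long (0.05).

At 99% of that stretch the path is not yet at its end: the energy there lies 8.0 kcal/mol above the minimum at the product end of the path. The calculation gives a reaction energy of 32.2 kcal/mol in electronic energy between the minima at the two ends of the path at B3LYP-D3(BJ)/def2-SVP in the gas phase. This step's reaction energy is better taken from ωB97M-V/def2-TZVP, which on the same geometries gives +27.5 kcal/mol.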